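The ethyl member is `C[C:6](C)=[S+:1][O-:7].CC[C:8](C(=O)OC)=[CH2:2]>>CC[C@@:8]1(C(=O)OC)[C:6](C)(C)[S:1][O:7][CH2:2]1`, and the methoxymethyl member is `C[C:6](C)=[S+:1][O-:7].COC[C:8](C(=O)OC)=[CH2:2]>>COC[C@@:8]1(C(=O)OC)[C:6](C)(C)[S:1][O:7][CH2:2]1`.

One class holds both reactions shown: taken from left to right as drawn, either one is a 1,3-dipolar cycloaddition of a sulfine (a thiocarbonyl oxide) to an alkene.

The single change between the two reactions lies in the alkene: the ethyl member carries an ethyl group on C8, and the methoxymethyl member carries a methoxymethyl group on that atom. Each left-hand side holds two molecules. One is the same sulfine in both reactions, with C6, bearing two methyl groups, double-bonded to S1, and S1 bonded to O7; the drawing places a positive formal charge on S1 and a negative one on O7. The other is an alkene with its double bond between C8 and the terminal methylene carbon C2, and a methoxycarbonyl group on C8. Each right-hand side holds one molecule, a neutral five-membered ring of the atoms C8, C6, S1, O7 and C2. Two bonds form in both reactions: C6-C8 and O7-C2. C6-S1 drops to a single bond, and C8-C2 drops to a single bond. The changed group sits directly on C8, one of the atoms whose bonds change, on each side: on an alkene carbon at the left, on a ring carbon at the right. The oxygen of the methoxymethyl group stands two bonds from C8.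

The reaction energies compared are electronic ones, for the gas phase; reactants and products keep the structures optimised at B3LYP-D3(BJ)/def2-SVP, at whichever level their energy is computed; two reaction energies within 1.0 kcal/mol of each other are too close to call; otherwise the more negative one is named as the lower; either member's reaction energy is a difference between the separate, relaxed molecules of the two sides: right-hand side less left-hand side. At M06-2X/def2-TZVP the reaction energy of the ethyl member is -27.2 kcal/mol and that of the methoxymethyl member -28.4 kcal/mol; the two differ by 1.2 kcal/mol, with the methoxymethyl member the lower. At ωB97M-V/def2-TZVP, -27.2 kcal/mol is computed as the reaction energy of the ethyl member, -28.8 kcal/mol as that of the methoxymethyl member, so that the methoxymethyl member lies 1.6 kcal/mol lower. The methoxymethyl member's reaction energy less the ethyl member's equals the energy of an exchange on paper, in which the methoxymethyl member's reaction runs forwards and the ethyl member's backwards. Between M06-2X/def2-TZVP and ωB97M-V/def2-TZVP the shifts in reaction energy are 0.0 kcal/mol for the ethyl member, -0.4 kcal/mol for the methoxymethyl member; the difference was -1.2 kcal/mol and becomes -1.6 kcal/mol: a change of 0.4 kcal/mol. For 480 pairs from 376 reactions of the class, a reaction energy shifts by 0.6 kcal/mol in the median, a difference by 0.3 kcal/mol (sizes only); eight in ten differences change by 0.7 kcal/mol at most; a lower member is named at M06-2X/def2-TZVP in 354 pairs; at ωB97M-V/def2-TZVP that member stays lower in 334, gives way in none, and the call is too close in 20; this pair is part of that count. For one more pair from the class, carry the difference at M06-2X/def2-TZVP over unchanged; eight times out of ten the difference at ωB97M-V/def2-TZVP lies within 0.7 kcal/mol of that; of the 354 ranked pairs the ranking survives in 334; single reaction energies are shifted at least twice as much, 0.6 kcal/mol against 0.3 kcal/mol in the median; what is measured is the change of level, not the error of either level. This pair's own difference changes by 0.4 kcal/mol between the two settings, within the rule's 0.7 kcal/mol; the methoxymethyl member stays the lower member, at M06-2X/def2-TZVP and at ωB97M-V/def2-TZVP.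

How often such an estimate holds was counted on some computed cases of the class; for further cases it may hold less often.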